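`C=[C:2]([CH2:5]O)[CH2:1][C:9](=O)CN`

The bonds to make and break sit at C1, C2, C5 and C9 of this reaction: `C=[C:2]([CH2:5]O)[CH2:1][C:9](=O)CN>>NC[C:9](=O)[CH2:5]O.C=[C:2]=[CH2:1]`. What changes in this step is this: a carbon-carbon bond forms, two carbon-carbon bonds break and a carbon-carbon single bond becomes a double bond; the class of this step holds steps that start from one molecule, taken from two public data sets and computed anew, that share one pattern of such changes with it. In the steps of one class the same bonds change and the same ones share an atom; the members have at most 10 non-hydrogen atoms.

What do you start from? One open chain that holds a ketone and an alkene. C9 is the ketone carbon: it bears the oxygen, an aminomethyl group and C1. C1 is a methylene that links C9 to C2. C2 is an alkene carbon: a double bond ties it to a terminal methylene, and its third neighbour is C5. And C5? It is a methylene carrying a hydroxyl group.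

Which bond is new? C5-C9 forms, between the hydroxymethyl carbon and the ketone carbon. Which bonds are lost? C5-C2 breaks, and the hydroxymethyl group parts from the alkene carbon. C1-C9 breaks as well, and that cuts the ketone carbon from its methylene neighbour. C1-C2 rises to a double bond. How do the reacting atoms stand at the saddle point? C1, C2, C5 and C9 form a ring of four atoms.

What do you end up with? Two molecules. One is `NC[C:9](=O)[CH2:5]O`, a ketone whose carbonyl carbon C9 now bears the hydroxymethyl group in place of C1. The other is `C=[C:2]=[CH2:1]`, allene, with C2 as its middle carbon, double-bonded to C1 and to the terminal methylene.

Both barriers count from the minimum at the reactant end of the path, at B3LYP-D3(BJ)/def2-SVP, with geometries and harmonic frequencies of that level, as an ideal gas at 298.15 K and 1 atm; in this class one molecule passes through the saddle point. The Gibbs free energy of activation is the electronic barrier plus the changes in zero-point energy and thermal enthalpy, plus the entropy term, which is minus the temperature times the change in entropy. For this step the calculation gives 96.8 kcal/mol in electronic energy and 94.8 kcal/mol in free energy: its correction is -2.0 kcal/mol. Four in five of 406 counted steps of the class show a correction from -3.5 kcal/mol to -1.0 kcal/mol, median -2.1 kcal/mol; this step's correction lies inside that range. A margin of 1.4 kcal/mol around the electronic barrier less 2.1 kcal/mol took in at least four in five of these steps: keep it for a further step. For this step the median correction gives 94.7 kcal/mol, the computed barrier 94.8 kcal/mol: a gap of 0.1 kcal/mol, inside the margin.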